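Begin at the reactant end of the path, before any bond has started to change. Take the step as drawn: `CC(=O)[N-:9][N+:2](C)=[CH2:3].C/[CH:5]=[CH:6]/[N+](=O)[O-]>>CC(=O)[N:9]1[N:2](C)[CH2:3][C@H:5](C)[C@H:6]1[N+](=O)[O-]`. As drawn, from left to right, this step is a 1,3-dipolar cycloaddition of an azomethine imine to an alkene.

What do you have in front of you at this end? You have two separate molecules. The azomethine imine `[CH2:3]=[N+:2](C)[N-:9]C(C)=O` brings three reacting atoms in a row: N9, N2 and C3. N9 carries a formal negative charge and an acetyl group. N2, the central atom, carries a formal positive charge and a methyl group, and it is double-bonded to C3. And C3? It is a methylene end, with two hydrogens and no other group.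

Now the partner. The alkene `C/[CH:5]=[CH:6]/[N+](=O)[O-]` has its double bond between C5 and C6. C5 carries a methyl group and one hydrogen. C6 carries a nitro group and one hydrogen. As drawn, the methyl and nitro groups stand trans across the double bond.

Which bonds have to change? Read them off the labels. C3 joins C5, and C3-C5 is a new bond. N9 joins C6, and N9-C6 is a new bond. So two bonds form, one at each end of the three-atom row. In the same step, C3-N2 drops to a single bond, and C5-C6 drops to a single bond. The bond between the two nitrogens stays in place.

What does that leave you with at the product end? Walk around the drawn product and you pass N9, N2, C3, C5 and C6, then come back to N9, so a five-membered ring has closed, with two nitrogens and three carbons. Every group stays on the atom where it began. The acetyl group is on N9 and the methyl group on N2. C3 is now a ring methylene between N2 and C5. C5 bears its methyl group, and C6 bears the nitro group and stands between C5 and N9. N9 and N2 carry no formal charge in the product, and C5 and C6 are both drawn as stereocentres. The transition state of this step has the endo shape.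

How far a bond has come means the share that it has made of its change in Wiberg bond order between the path's two ends; energies are electronic, at B3LYP-D3(BJ)/def2-SVP, in the gas phase, counted from the complex of the two partners. The step has a barrier of 6.9 kcal/mol and a reaction energy of -38.7 kcal/mol. The saddle point has C3-C5 at 2.09 Å (bond order 0.43) and N9-C6 at 2.39 Å (bond order 0.22). 31%: so far, on the mean, the two forming bonds have come at the saddle point; over 120 steps of the class, computed alike, the median is 31%, and the middle eight tenths run from 27% to 34%: this step lies inside that span. Up to a reaction energy of -37.5 kcal/mol, their median, these steps make up the more downhill half, with saddle points at a median of 31%; the other half at 32%: within a point of each other: in this class the two halves do not part; this step is of the more downhill half. Three classes, computed alike and ordered by their median reaction energies, each with that median and, behind it, the median of how far the bonds have come at its saddle points: this step's class, 120 steps: -37.5 kcal/mol, 31%; a loss of carbon dioxide from a beta-lactone ([2+2] cycloreversion to an alkene), 142 steps: -14.7 kcal/mol, 59%; a cheletropic loss of sulfur dioxide from a 3-sulfolene to a diene, 408 steps: +1.1 kcal/mol, 54%. In this step's class the bonds have come within 4 points of the class's median in eight of ten or more of the steps: so much to allow for on a next step of the class. At the more reliable ωB97M-V/def2-TZVP the median reaction energy for the cheletropic loss of sulfur dioxide from a 3-sulfolene to a diene would be about +14 kcal/mol in place of +1.1 kcal/mol.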